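The reactant `C[N:2]1[C:4](=[O:7])[C:8](=O)[CH:5]=[C:6]1c1c(F)c(F)c(F)c(F)c1F` is a five-membered ring of one nitrogen and four carbons. The nitrogen N2 bears a methyl group and is bonded to two ring carbons: C4, which carries the carbonyl oxygen O7, and C6, which carries a pentafluorophenyl group. C4 is bonded in turn to C8, another carbonyl carbon, so the two carbonyl groups stand adjacent in the ring, and N2 with C4 and O7 makes up an amide unit. C5 bears the one ring hydrogen and is joined to C6 by the one carbon-carbon double bond of the ring. The step as drawn is `C[N:2]1[C:4](=[O:7])[C:8](=O)[CH:5]=[C:6]1c1c(F)c(F)c(F)c(F)c1F>>C/[N:2]=[C:6](\c1c(F)c(F)c(F)c(F)c1F)[CH:5]=[C:8]=O.[C-:4]#[O+:7]`. Reading across the arrow, C4 leaves the ring with O7 and nothing else: N2-C4 breaks and C4-C8 breaks, and the two atoms depart as carbon monoxide, `[C-:4]#[O+:7]`. The C4-O7 double bond rises to a triple bond. Two bonds break and none forms. N2 is left with two neighbours, the methyl carbon and C6, and C8 with two, C5 and its oxygen. The remaining ring atoms N2, C6, C5 and C8 open out into a chain, in which C5-C6 drops to a single bond and N2-C6 and C8-C5 each rise to a double bond. The drawn product `C/[N:2]=[C:6](/[CH:5]=[C:8]=O)c1c(F)c(F)c(F)c(F)c1F` is thus a ketene at C5 and C8 and an imine at N2 and C6. The five-membered ring is gone, and two molecules stand where one stood. How high does the calculation place the saddle point between this ring and these two products?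

Each number in a solvent rests on single points at the gas-phase geometries, in electronic energy at B3LYP-D3(BJ)/def2-SVP, and is set against the gas phase; the barrier is counted from the minimum at the reactant end of the path; up to 0.5 kcal/mol counts as about the same. The calculation finds a barrier of 43.7 kcal/mol in the gas phase. The hydrogen on C5 and the oxygen on C8 stay on the atoms that bear them. In the conductor-like model acetonitrile raises the barrier by 4.7 kcal/mol and toluene raises it by 2.5 kcal/mol. In SMD acetonitrile raises the barrier by 6.4 kcal/mol and toluene raises it by 4.3 kcal/mol. The pentafluorophenyl group stays on C6 and the methyl group stays on N2 across the step. The two continuum models part most for toluene: SMD gives a barrier 1.8 kcal/mol higher than the conductor-like model. Charges are IAO charges. The labelled atoms are N2, the ring nitrogen; C4, C5, C6 and C8, the ring carbons; and O7, the oxygen on C4: at them N2-C4 and C4-C8 break, C4-O7 rises to a triple bond, N2-C6 and C8-C5 rise to double bonds, and C5-C6 drops to a single bond. At the transition state the labelled atoms bear about as much charge, signs aside, as at the reactant end of the path. In every 100 steps computed alike whose labelled atoms bear about as much charge, signs aside, at the transition state, acetonitrile in the conductor-like model lowers the barrier in 46, raises it in 18 and leaves it about the same in 36: this step belongs to the 18 with the higher barrier; in SMD acetonitrile raises this step's barrier.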